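`[CH2:1]=[CH2:8].N[CH:5](O)[OH:3]`

Both reactions bring together ethylene, `C=C`, and a partner in which C5 bears H5, an amino group and the hydroxy oxygen O3 with its hydrogen H3. In the hydroxy member, `[CH2:1]=[CH2:8].N[CH:5](O)[OH:3]>>[CH3:1][CH3:8].N[C:5](O)=[O:3]`, the remaining place on C5 is taken by a second hydroxy group. In the carbamoyl member, `[CH2:8]=[CH2:1].NC(=O)[CH:5](N)[OH:3]>>[CH3:1][CH3:8].NC(=O)[C:5](N)=[O:3]`, that place is taken by a carbamoyl group. The varied group sits directly on C5, an atom that gives up a bond to hydrogen.

What has to happen can be read from the drawings. C8-H5 forms and C1-H3 forms, while H5-C5 breaks and H3-O3 breaks. The reacting atoms form a ring of six atoms at the transition state.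

Which member should react more readily? The forecaster pictured H5 leaving C5 in the manner of a hydride and H3 leaving O3 as a proton. It reasoned that lone-pair groups on C5 would ease the departure of H5, and that the new carbonyl between nitrogen and oxygen would be especially well stabilized. The carbamoyl group was thought to pull density away from C5, and the two neighbouring carbonyls of its product were expected to be less comfortable. The forecaster expected the hydroxy member to have the lower barrier by a moderate margin.

For the energies, barriers are counted from the complex of the two partners; unless something else is named they are given in electronic energy, in the gas phase, at ωB97M-V/def2-TZVP//B3LYP-D3(BJ)/def2-SVP. On the ranking of the two members: the blind forecast that the hydroxy member would have the lower barrier does not hold: the barrier in electronic energy above the complex of the two partners at ωB97M-V/def2-TZVP//B3LYP-D3(BJ)/def2-SVP in the gas phase for the carbamoyl member, 35.1 kcal/mol, is lower than that for the hydroxy member, 39.4 kcal/mol. The blind forecast of 4.0 kcal/mol for the gap by which the hydroxy member would lie below the other, both barriers taken in electronic energy above the complex of the two partners at ωB97M-V/def2-TZVP//B3LYP-D3(BJ)/def2-SVP in the gas phase, came out 8.3 kcal/mol too large. Stated from one member to the other, the barrier in electronic energy above the complex of the two partners at ωB97M-V/def2-TZVP//B3LYP-D3(BJ)/def2-SVP in the gas phase of the hydroxy member lies 4.3 kcal/mol above that of the carbamoyl member.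

Where does each step end? In the calculation, the reaction energy in electronic energy between the minima at the two ends of the path at ωB97M-V/def2-TZVP//B3LYP-D3(BJ)/def2-SVP in the gas phase for the hydroxy member, -40.8 kcal/mol, is lower than that for the carbamoyl member, -34.5 kcal/mol.

What do the transition states look like? As for their place on the path, the transition state is central in both members. For what comes next, charges are IAO charges and bond orders are Wiberg bond orders in the IAO basis, at B3LYP-D3(BJ)/def2-SVP. The optimised structures show that the two members are about the same in the C8-H5 distance, the C1-H3 distance, the H5-C5 distance, the H3-O3 distance, the charge on H5, the charge on O3, the charge on H3, the charge on C1 and the charge on C8, all at the transition state.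

How do the two hydrogens sit within each ring? For the hydroxy case, C1-H3 at the transition state of the hydroxy member, 1.44 Å, is longer than C8-H5, 1.40 Å, and C1-H3 at the transition state of the hydroxy member, 1.44 Å, is longer than H5-C5, 1.29 Å. For the carbamoyl case, C1-H3 at the transition state of the carbamoyl member, 1.47 Å, is longer than C8-H5, 1.38 Å, and H5-C5 at the transition state of the carbamoyl member, 1.32 Å, is shorter than C1-H3, 1.47 Å.

How far has H3 travelled between O3 and C1? H3-O3 and C1-H3 are about equally far along at the transition state of the hydroxy member, and at the transition state of the carbamoyl member, H3-O3 and C1-H3 are about equally far along.

What remains is the atom that carries the varied group. On C5, the charge on C5 at the transition state of the carbamoyl member, 0.24 e, is more negative than that at the transition state of the hydroxy member, 0.45 e.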